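On seeing `CC(C)[S:6][O:5][CH2:4][C:8]#[C:2]C>>CC(C)[S@@:6]([C:2](C)=[C:8]=[CH2:4])=[O:5]` the forecaster thought of one smooth shift that carries the sulfur over to the far end of the alkyne. As drawn, from left to right, this step is a [2,3]-sigmatropic rearrangement of a propargylic sulfenate to an allenyl sulfoxide.

I start, as with any starting material, from the drawing. S6 carries the isopropyl group and is joined to O5. O5 is joined to the methylene carbon C4, C4 is joined to C8, and C8 is tied by a triple bond to C2, which bears a methyl group. On the right-hand side S6 is bonded to C2, O5 is the sulfoxide oxygen, and C2, C8 and C4 make up the allene, with C4 as its methylene end. The new bond is C2-S6 and the bond that is lost is C4-O5. Along the chain C8-C4 rises to a double bond, O5-S6 rises to a double bond, and C2-C8 goes from a triple to a double bond. S6, O5, C4, C8 and C2 are the reacting atoms, and they form a ring of five atoms at the transition state.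

The forecaster reasoned that this trade would pay well. It argued that a weak sulfur-oxygen single bond and a weak carbon-oxygen bond would give way to a strong sulfur-oxygen double bond and an allene. A step with that much to gain should start without much of a climb. The forecaster concluded that so strong a downhill step would have an early transition state that resembled the reactant. It expected C4-O5 to be stretched only in part and C2-S6 to be still long, with much of the bond reorganisation yet to come. The forecaster guessed a figure for the barrier and for each of the two lengths.

What I want from a calculation on a step like this is plain: how high the climb is, where the two main bonds stand at the top, and what the rest of the ring is doing there. One note on the energies: unless something else is named, barriers are counted from the minimum at the reactant end of the path and given in electronic energy, in the gas phase, at B3LYP-D3(BJ)/def2-SVP. For this step the calculation gives a 23.0 kcal/mol barrier at B3LYP-D3(BJ)/def2-SVP in the gas phase, in electronic energy, above the minimum at the reactant end of the path. The blind forecast of 17.0 kcal/mol for the barrier in electronic energy above the minimum at the reactant end of the path at B3LYP-D3(BJ)/def2-SVP in the gas phase turned out 6.0 kcal/mol too low. The path has a single stage, and it closes with a 6.8 kcal/mol reaction energy at B3LYP-D3(BJ)/def2-SVP in the gas phase, in electronic energy, between the minima at the two ends of the path.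

Next comes the geometry, where a chemist can begin to picture the top of the climb. Two distances matter here, one for the bond being lost and one for the bond being made. The carbon-oxygen bond sets out with a C4-O5 distance of 1.43 Å at the reactant end of the path and reaches a C4-O5 distance of 1.93 Å at the transition state. The forecast of 1.95 Å for C4-O5 turned out 0.02 Å too long, which counts as a hit. On the sulfur side the target is a C2-S6 distance of 1.85 Å at the product end of the path, against a C2-S6 distance of 2.33 Å at the transition state. The forecast of 2.40 Å for C2-S6 turned out 0.07 Å too long, which counts as a hit.

Distances give the shape, and two more measures give the bonding: charges are IAO charges and bond orders are Wiberg bond orders in the IAO basis. Among the other bonds of the ring, the calculation has a C8-C4 bond order of 1.44 at the transition state, an O5-S6 bond order of 1.13 and a C2-C8 bond order of 2.30.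

Charges tell a chemist where the electrons are on their way over, and each atom is best compared with itself in the reactant. Sulfur S6 carries 0.29 e on S6 at the reactant end of the path and then 0.64 e on S6 at the transition state. Oxygen O5 carries -0.50 e on O5 at the reactant end of the path and then -0.66 e on O5 at the transition state. The methylene carbon C4 has -0.05 e on C4 at the reactant end of the path and then -0.15 e on C4 at the transition state. The alkyne carbon C2 has -0.04 e on C2 at the reactant end of the path and then -0.06 e on C2 at the transition state.

How far has the step come at the top of the climb? The two main bonds stand at a C2-S6 bond order of 0.38 and a C4-O5 bond order of 0.45. C2-S6 has covered 47% of the way to its product bond order, and C4-O5 has covered 53% of the way to its product bond order. On average the two forming and breaking bonds stand at 50% of their change in bond order. The blind forecast that the transition state would be early does not hold: the saddle point is central. A basis as small as def2-SVP describes oxidised sulfur poorly. On the same geometries the more reliable ωB97M-V/def2-TZVP gives this step a reaction energy of -1.3 kcal/mol. By experiment this kind of rearrangement runs downhill, even where a calculation makes it uphill: in solution, propargylic sulfenates as a rule turn wholly into the allenyl sulfoxides.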